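`CO[C:4]1=[C:7](C2CCC2)[CH2:3][S:9](=O)(=O)[CH2:1]1`

A: Start with the reactant as drawn. It is a five-membered ring holding one sulfur atom. C4 carries a methoxy group, C7 carries a cyclobutyl group, and these two carbons share the ring double bond. C1 is a methylene carbon between C4 and S9, C3 is a methylene carbon between C7 and S9, and S9 carries two oxo oxygens.

B: And the whole step?

A: Drawn with its labels, it runs `CO[C:4]1=[C:7](C2CCC2)[CH2:3][S:9](=O)(=O)[CH2:1]1>>CO[C:4]([C:7](C1CCC1)=[CH2:3])=[CH2:1].O=[S:9]=O`. The step drawn here, read from left to right, is a cheletropic loss of sulfur dioxide from a 3-sulfolene to a diene.

B: Which bonds change?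

A: C3-S9 breaks and C1-S9 breaks. C3-C7 rises to a double bond, C4-C1 rises to a double bond, and C7-C4 drops to a single bond. The open chain on the right keeps the methoxy group on C4 and the cyclobutyl group on C7, with methylene ends at C1 and C3.

B: How high is the barrier, then? Does this one saddle point carry one number or several, and what moves it: the kind of energy, the level, the medium?

A: We need a convention for a start. Barriers are counted from the reactant at its lowest located minimum; unless something else is named they are given in electronic energy, in the gas phase, at ωB97M-V/def2-TZVP//B3LYP-D3(BJ)/def2-SVP. On that footing, the step faces a 31.7 kcal/mol barrier in electronic energy above the reactant at its lowest located minimum at ωB97M-V/def2-TZVP//B3LYP-D3(BJ)/def2-SVP in the gas phase.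

B: That is the bare electronic energy. What comes with the zero-point term?

A: The calculation has a 30.1 kcal/mol barrier in electronic energy with zero-point energy above the reactant at its lowest located minimum at ωB97M-V/def2-TZVP//B3LYP-D3(BJ)/def2-SVP in the gas phase.

B: Enthalpy?

A: For that kind of energy, the step shows a 30.1 kcal/mol barrier in enthalpy above the reactant at its lowest located minimum at ωB97M-V/def2-TZVP//B3LYP-D3(BJ)/def2-SVP in the gas phase.

B: And free energy?

A: It is the quantity that enters the rate constant of a step at a given temperature and pressure. With harmonic modes throughout, the step shows a 30.3 kcal/mol barrier in free energy (harmonic, 1 atm) above the reactant at its lowest located minimum at ωB97M-V/def2-TZVP//B3LYP-D3(BJ)/def2-SVP in the gas phase.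

B: What about the treatment of the low modes?

A: That treatment brings a 30.1 kcal/mol barrier in free energy (low modes after Grimme, 1 atm) above the reactant at its lowest located minimum at ωB97M-V/def2-TZVP//B3LYP-D3(BJ)/def2-SVP in the gas phase.

B: Then the standard state.

A: Changing it, the low-mode route gives a 30.1 kcal/mol barrier in free energy (low modes after Grimme, 1 M) above the reactant at its lowest located minimum at ωB97M-V/def2-TZVP//B3LYP-D3(BJ)/def2-SVP in the gas phase.

B: Keep the geometries and change the level. What happens to the electronic barrier?

A: The barrier in electronic energy above the reactant at its lowest located minimum in the gas phase, always with the saddle point and the minima on both sides as optimised at B3LYP-D3(BJ)/def2-SVP, comes to 17.6 kcal/mol at B3LYP-D3(BJ)/def2-SVP, 20.8 kcal/mol at B3LYP-D3(BJ)/6-31G(d), 24.1 kcal/mol at B3LYP-D3(BJ)/def2-TZVP, 27.3 kcal/mol at ωB97X-D/6-311+G(d,p) and 31.7 kcal/mol at ωB97M-V/def2-TZVP.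

B: And counted against the geometry's own level?

A: Take the triple-zeta basis: in electronic energy in the gas phase, the change from B3LYP-D3(BJ)/def2-SVP to B3LYP-D3(BJ)/def2-TZVP//B3LYP-D3(BJ)/def2-SVP raises the barrier, counted from the reactant at its lowest located minimum, by 6.4 kcal/mol.

B: Last, the continuum models. What do the two solvents do?

A: For the first solvent, going from the gas phase to the SMD (solvation model based on density) continuum model of acetonitrile at B3LYP-D3(BJ)/def2-SVP, in electronic energy, moves the barrier, counted from the reactant at its lowest located minimum, by 1.0 kcal/mol, which counts as about the same. For the second, going from the gas phase to the SMD (solvation model based on density) continuum model of toluene at B3LYP-D3(BJ)/def2-SVP, in electronic energy, moves the barrier, counted from the reactant at its lowest located minimum, by 0.8 kcal/mol, which counts as about the same.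

B: Where does the step lead?

A: The step has a 10.3 kcal/mol reaction energy in electronic energy between the minima at the two ends of the path at ωB97M-V/def2-TZVP//B3LYP-D3(BJ)/def2-SVP in the gas phase. It also has a -4.1 kcal/mol reaction energy in electronic energy between the minima at the two ends of the path at B3LYP-D3(BJ)/def2-SVP in the gas phase.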